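In `COC(=O)[N-:9][N+:6](C)=[CH2:8].C[C:4]#[C:1]CC#N>>COC(=O)[N:9]1[N:6](C)[CH2:8][C:4](C)=[C:1]1CC#N` two bonds have to form, C8-C4 and N9-C1, and no two atoms part company in the drawing. What else has to change? C8-N6 drops to a single bond, and C4-C1 drops to a double bond. The methylene end C8 joins C4, the carbon with the methyl group. N9, the nitrogen with the ester group, joins C1, the carbon with the cyanomethyl group. The drawn product holds a five-membered ring. The step drawn here, read from left to right, is a 1,3-dipolar cycloaddition of an azomethine imine to an alkyne.

A sceptic pauses at the phrase "the barrier" of this step. How high is it? Counted from what? Does the figure stay the same under another level of theory, or in another medium? Any energy needs a convention. Here the level is ωB97M-V/def2-TZVP//B3LYP-D3(BJ)/def2-SVP in the gas phase, the energies are given in electronic energy and a barrier is counted from the separated molecules, unless something else is named.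

With that settled, what height does the saddle point have? The calculation arrives at an 8.1 kcal/mol barrier at ωB97M-V/def2-TZVP//B3LYP-D3(BJ)/def2-SVP in the gas phase, in electronic energy, above the separated molecules.

Is there another place to start counting? The two partners also form a complex at the reactant end of the path, and that minimum is a starting point of its own. The same saddle point carries a 14.0 kcal/mol barrier at ωB97M-V/def2-TZVP//B3LYP-D3(BJ)/def2-SVP in the gas phase, in electronic energy, above the complex of the two partners.

How far apart do the two zeros lie for the method that made the geometries? Counted from the complex of the two partners the barrier in electronic energy at B3LYP-D3(BJ)/def2-SVP in the gas phase is 9.2 kcal/mol higher than counted from the separated molecules. One caution: in a basis of this size each partner borrows the other's basis functions once the two are close, which lowers the complex and the transition state by a few kcal/mol against the separated molecules (basis-set superposition).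

A second question stands apart from the zero: what does a change of method do while the structures stay fixed? One set of structures, the saddle point and the minima on both sides as optimised at B3LYP-D3(BJ)/def2-SVP, gives a barrier in electronic energy above the separated molecules in the gas phase of 2.2 kcal/mol at B3LYP-D3(BJ)/def2-SVP, 5.3 kcal/mol at M06-2X/6-31G(d), 9.7 kcal/mol at M06-2X/def2-TZVP, 6.3 kcal/mol at PBE0-D3(BJ)/def2-TZVP and 8.1 kcal/mol at ωB97M-V/def2-TZVP.

Each of these figures can be set against the geometry's own method. With B3LYP-D3(BJ)/def2-SVP as the reference, M06-2X/6-31G(d)//B3LYP-D3(BJ)/def2-SVP gives a barrier, counted from the separated molecules, that is 3.1 kcal/mol higher, in electronic energy in the gas phase. Next, with B3LYP-D3(BJ)/def2-SVP as the reference, M06-2X/def2-TZVP//B3LYP-D3(BJ)/def2-SVP gives a barrier, counted from the separated molecules, that is 7.5 kcal/mol higher, in electronic energy in the gas phase. For the third comparison, with B3LYP-D3(BJ)/def2-SVP as the reference, PBE0-D3(BJ)/def2-TZVP//B3LYP-D3(BJ)/def2-SVP gives a barrier, counted from the separated molecules, that is 4.1 kcal/mol higher, in electronic energy in the gas phase.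

What remains to ask of the barrier concerns the surroundings of the molecules. The barrier, counted from the separated molecules, rises by 4.7 kcal/mol on the way from the gas phase into a conductor-like polarizable continuum model of acetonitrile, at B3LYP-D3(BJ)/def2-SVP, in electronic energy. With the other model of that solvent, the barrier, counted from the separated molecules, rises by 4.4 kcal/mol on the way from the gas phase into the SMD (solvation model based on density) continuum model of acetonitrile, at B3LYP-D3(BJ)/def2-SVP, in electronic energy. Turning to the second solvent, the barrier, counted from the separated molecules, rises by 2.6 kcal/mol on the way from the gas phase into a conductor-like polarizable continuum model of toluene, at B3LYP-D3(BJ)/def2-SVP, in electronic energy. With its other model, the barrier, counted from the separated molecules, rises by 2.5 kcal/mol on the way from the gas phase into the SMD (solvation model based on density) continuum model of toluene, at B3LYP-D3(BJ)/def2-SVP, in electronic energy.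

Where does the step lead? The step shows a reaction energy of -61.9 kcal/mol at ωB97M-V/def2-TZVP//B3LYP-D3(BJ)/def2-SVP in the gas phase, in electronic energy, between the minima at the two ends of the path. The same step shows a reaction energy of -59.6 kcal/mol at B3LYP-D3(BJ)/def2-SVP in the gas phase, in electronic energy, between the minima at the two ends of the path.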